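The molecule is drawn here: `CC(C)(C)c1nc2c(n1CC1CC1)C[CH2:3][N:2]([C:1](=[O:5])[C:6](C)(C)C)[CH2:4]2`. At the far end of the structure a tert-butyl group sits on the imidazole carbon between the ring nitrogens, and a cyclopropylmethyl group sits on the adjacent ring nitrogen. The imidazole shares an edge with a saturated ring that holds the methylene carbons C3 and C4 and the nitrogen N2. N2 carries the acyl group, in which the carbonyl carbon C1 bears the oxygen O5 and the quaternary carbon C6 of another tert-butyl group. The moving part is the bond C1-N2, which joins this acyl group to the ring. The step is a turn about the bond from carbon to nitrogen in a tertiary amide. C3 and C4 trade places: C3 is on the side of O5 at the outset, C4 at the finish. Coordinates and energies are those of a neural network potential named OrbMol v2.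

The forecaster began from the tert-butyl group on C1, judging that it dominated this motion: in a flat amide it had to sit almost eclipsed against whichever ring methylene lay on its side, C4 at the start and C3 at the end. That clash was taken to raise the ground state, leaving the amide already somewhat twisted, with a weakened donation from nitrogen to carbonyl. The saddle point, in this reading, relieved the strain, as the ring plane turned roughly perpendicular to the carbonyl plane and N2 pyramidalized. The forecaster therefore started from the barrier of an unhindered tertiary amide in the gas phase and subtracted an allowance for the strain already stored in the minimum. The end states were judged a near-degenerate pair differing only in which methylene faced oxygen, with the end marginally lower, since C4, attached directly to the imidazole, carried slightly more positive hydrogens and made the better electrostatic contact with O5. At the saddle point, with the donation lost and the nitrogen pyramidal, C1-N2 was expected to stretch to almost a single bond, helped by the bulky acyl group.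

The calculation then gave the path. C1-N2 is 1.37 Å at the outset, 1.44 Å at the top and 1.37 Å at the finish. At the outset the angle sum at N2 is 355°, at the top about 330°, at the finish 360°. The torsion O5-C1-N2-C3 reads 63° at the top, against about 5° at the outset and about 170° at the finish. At the top the dihedral angle O5-C1-N2-C4 comes to -60°; it is about 160° at the outset and about 0° at the finish. At the top both groups on N2 lean toward O5, one on each face of the carbonyl plane. The potential was trained to match ωB97M-V with def2-TZVPD. C1-O5 is 1.20 Å at the top, against 1.22 Å at the outset and 1.22 Å at the finish. C1-C6 is 1.54 Å at the outset, 1.52 Å at the top and 1.55 Å at the finish. Gas-phase electronic energy is meant, measured from the first minimum. The profile runs through a climb of 10.8 kcal/mol to the saddle point. The path started from one starting conformer. The profile also holds a barrier of 8.9 kcal/mol for the way back. The second minimum sits 1.9 kcal/mol above the first. Only one of the two paths over the top was followed. The guess of 11.5 kcal/mol for the barrier turned out 0.7 kcal/mol too high. The forecast of -0.2 kcal/mol for the end minus the start came out 2.1 kcal/mol too low. The guess of 1.44 Å for the axis at the saddle point met the computed value.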